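In `C/[N:5]=[C:7](\C)[O:3][c:6]1cccc(C(=O)C(F)(F)F)c1>>C[N:5]([C:7](C)=[O:3])[c:6]1cccc(C(=O)C(F)(F)F)c1`, the bond to be made is C6-N5 and the bond to be broken is C6-O3.

The step drawn here, read from left to right, is a Chapman rearrangement.

What is the molecule on the left? It is an aryl imidate: the oxygen O3 links a benzene ring, at C6, to the carbon C7, and C7 carries a double bond to N5. The ring also bears a trifluoroacetyl group, a ketone carbonyl with a trifluoromethyl group on it, meta to C6.

What is the molecule on the right? It is a tertiary amide and an isomer of the molecule on the left, with every atom of that side present. The ring is held here by N5, the nitrogen of an acetamide unit, and O3 is a carbonyl oxygen with no bond to the ring.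

What becomes of the two bonds at C7? In the same step, O3-C7 rises to a double bond. C7-N5 drops to a single bond.

How is the new bond placed? On the left, C6 and N5 are the two ends of a chain of four atoms: C6, O3, C7 and N5. The new bond C6-N5 joins the ends of that chain, inside the one molecule and with no second species involved.

What sits at the reacting atoms? N5 carries a methyl group, and C7 carries another. No atom bears a formal charge in either drawing.

The two reaction energies told here are taken between the reactant and the product, each at its lowest located minimum, as the product side's energy less the reactant side's; a single level serves throughout, B3LYP-D3(BJ)/def2-SVP in the gas phase, for geometries and harmonic frequencies too; in this class one molecule becomes another; each species counts as an ideal gas at 1 atm, 298.15 K.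

The correction of this step is +2.8 kcal/mol: its reaction energy is -19.3 kcal/mol in electronic energy and -16.5 kcal/mol in free energy.

By itself the entropy term is +2.0 kcal/mol: no molecule is gained or lost, so little free motion is traded for vibration or back; the remaining +0.8 kcal/mol of the correction comes from zero-point energy and thermal enthalpy.

For the 14,077 computed steps of whatever class in which one molecule becomes another, the largest with 26 non-hydrogen atoms, the correction has a median of 0.0 kcal/mol, and four in five lie between -1.7 kcal/mol and +2.8 kcal/mol; so a step of no known class is estimated by its electronic reaction energy unchanged, with 2.8 kcal/mol as the margin.

Among 151 counted steps of this class the median correction is +1.0 kcal/mol; +0.4 kcal/mol to +1.9 kcal/mol holds four in five; this step's own correction lies over that range.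

On a further step of the class the estimate of the reaction energy in free energy is its electronic reaction energy plus 1.0 kcal/mol, give or take 0.9 kcal/mol (how far that range reaches from its median); the margins told here describe the correction's spread, not the reaction energy's accuracy.

This step by the coarser rule: -19.3 kcal/mol unchanged, against -16.5 kcal/mol from the calculation, a gap of 2.8 kcal/mol, inside that rule's margin of 2.8 kcal/mol.

By the class's rule the estimate is -19.3 kcal/mol plus 1.0 kcal/mol, or -18.3 kcal/mol: a gap of 1.8 kcal/mol to the computed -16.5 kcal/mol, outside that rule's margin of 0.9 kcal/mol; of the two the class's rule lands nearer.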